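`O([C@H](CO)Cc1csc(n1)Nc1[cH:9][c:7](-[c:2]2[cH:5]ccc[c:1]2[CH3:8])[c:6]([CH3:4])cc1OC)C`

The part that moves here is the bond C7-C2, the link between the rings in this molecule: `O([C@H](CO)Cc1csc(n1)Nc1[cH:9][c:7](-[c:2]2[cH:5]ccc[c:1]2[CH3:8])[c:6]([CH3:4])cc1OC)C`. The ring holding C7 carries a methoxy group across from C7 and, on the carbon beside C9, an amino link to a thiazole ring, whose side chain ends in a hydroxyl group and a methoxy group. The ring holding C2 carries only its methyl group. No bond forms or breaks: this is the passage of two linked aromatic rings through a common plane. Next to the axis, C9 bears a hydrogen, C6 bears a methyl group, C5 bears a hydrogen and C1 bears a methyl group. The origin of both geometries and energies is the neural network potential OrbMol v2. This note follows a single passage of the rings past each other. At the saddle point C6 faces C5 and C9 faces C1. A second flat form, C6 beside C1, was left out.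

The forecaster looked only at the drawing and the motion. It reasoned that this was the gentler passage, with each methyl group meeting a hydrogen and the methyl groups kept apart on opposite edges. Yet both contacts had to be borne at once, and each looked far worse than the hydrogen contacts of plain biphenyl. The forecaster supposed that the link would stretch, the methyl groups would bend outward and the rings would buckle a little to ease this strain, while the conjugation regained on flattening would pay back only a little. It built its barrier by adding up the cost of the methyl contacts. For the start, it pictured the methyl groups pushing the rings far out of one plane, with conjugation and the attraction between a methyl group and the opposite ring holding them somewhat short of perpendicular. The methoxy group and the thiazole arm seemed too remote to matter, and the side chain looked like a spectator.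

The calculation then traced the whole turn. The twist about C7-C2 runs from about 85° through 3° in the transition state to about 85°. On the twist at the start the forecaster said 71°, which is about 14° too narrow. The potential approximates ωB97M-V in def2-TZVPD. Look next at the edges of the molecule at the top of the path, where a methyl hydrogen on one ring sits against a ring hydrogen on the other. At the transition state, where C6 meets C5, H4···H5 is down to 1.90 Å. On the edge where C9 faces C1, the closest contact at the transition state is H9···H8 at 1.80 Å. The torsion C6-C7-C2-C1 measures -175° in the transition structure. Then look at the frame around the link, its angle and its bond length. The angle C7-C2-C1 is 120° before the turn, 125° in the transition state and 120° after the turn. Before the turn C7-C2 is 1.49 Å, at the transition state 1.51 Å, after the turn 1.49 Å. The energies come last, and their reference point needs stating first. Gas-phase electronic energy is meant, counted from the first minimum. The turn faces a barrier of 20.2 kcal/mol. One initial conformer underlies the barrier. The guess of 9.5 kcal/mol for the barrier proved 10.7 kcal/mol too low. The end minus the start is 0.3 kcal/mol, too little to call one the lower.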